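Which bonds have to be made and broken in `C[C:5]([CH3:6])=[CH:8]/[CH:7]=[N:3]/c1cccnc1>>C[C:5](=[CH2:6])/[CH:8]=[CH:7]\[NH:3]c1cccnc1`? The step drawn here, read from left to right, is a [1,5] sigmatropic shift of hydrogen from a methyl group, cis to the imine carbon and facing the lone pair of nitrogen, to the nitrogen of a 1-azadiene, giving a dienamine.

H6-N3 forms and H6-C6 breaks. H6 is one of the three hydrogens on the methyl carbon C6 in the reactant, and it ends on N3.

What does the reactant carry at the reacting atoms? C5 bears C6, a second methyl group and a double bond to C8. C8 and C7 each carry one hydrogen and are joined by a single bond. C7 is double-bonded to N3, and N3 bears a pyridine ring, joined through the ring carbon next but one to the ring nitrogen.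

What is new in the product? C6-C5 rises to a double bond, and C6 is now a methylene end. C8-C7 rises to a double bond, drawn with C5 and N3 cis. C5-C8 drops to a single bond, and C7-N3 drops to a single bond. N3 now bears the former H6, the pyridine ring and C7.

Electronic energies in the gas phase, barriers from the reactant at its lowest located minimum; both levels on geometries from B3LYP-D3(BJ)/def2-SVP. This step's barrier is 25.4 kcal/mol at B3LYP-D3(BJ)/def2-SVP and 29.4 kcal/mol at ωB97M-V/def2-TZVP: it moves by +4.0 kcal/mol. In its class the 193 steps computed alike have a median move of +4.1 kcal/mol; eight of ten of those steps lie between +3.4 kcal/mol and +4.7 kcal/mol: this step lies inside that span. The ωB97M-V/def2-TZVP barrier of a next step computed alike is estimated from its B3LYP-D3(BJ)/def2-SVP barrier by adding the class's median, and 0.7 kcal/mol is the allowance: of the steps counted, eight of ten or more bear that out. By themselves this step's two barriers differ by 4.0 kcal/mol; counting the median in, the sum is 29.5 kcal/mol, the distance 0.1 kcal/mol: within the allowance. The 193 steps counted include this step.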